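Notes to self on the pyranone plus nitrile-alkene case. The forecaster thought at once of a cycloaddition through one six-membered cyclic transition state, and it reasoned that the two new bonds need not form to the same extent.

What the drawings say, before anything else: partner A is `O=c1[cH:9][cH:7][cH:8][cH:4]o1`, which bears C4, C7, C8 and C9, and partner B is `C[C:3](C)=[CH:2]C#N`, which bears C2 and C3. The whole reaction is `O=c1o[cH:4][cH:8][cH:7][cH:9]1.C[C:3](C)=[CH:2]C#N>>C[C:3]1(C)[C@H:9]2C(=O)O[C@H:4]([CH:8]=[CH:7]2)[C@@H:2]1C#N`. C9-C3 forms and C4-C2 forms. C4 is bonded to the ring oxygen, and C9 is bonded to the carbon of the lactone carbonyl group. C2 bears the cyano group, and C3 bears two methyl groups and becomes quaternary in the product `C[C:3]1(C)[C@@H:9]2[CH:7]=[CH:8][C@@H:4](OC2=O)[C@@H:2]1C#N`. In between, C7-C8 rises to a double bond, while C3-C2, C4-C8 and C7-C9 drop to single bonds.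

Now the forecaster's chain of thought. The forecaster mistook C4 for the electron-rich end of the four-carbon unit and C9 for the electron-poor end, when in this pyranone it is the other way round. From that mistaken premise it reasoned that the pairing of C4 with C2 would be the better one electronically (though the electrophilic carbon of the alkene is in fact C3, not C2), and it thought this pairing the easier one to reach, so it expected a fairly short C4-C2 distance at the transition state. The forecaster argued that the two methyl groups on C3 would get in the way of C9, and on the same mistaken premise it expected the electronic pairing there to be poorer. C9-C3 should then be noticeably longer at the transition state. With one short distance and one long one, the forecaster concluded that the overall progress would be intermediate, so its guess was a central transition state.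

On the climb, the forecaster reasoned that partner A would give up some stabilisation of its ring on reacting. It thought that the trisubstituted alkene of partner B would be sluggish and would cost something as C3 pyramidalises. The cyano group was thought to help only a bit. The barrier was therefore expected to be high.

Then the calculation, geometry first. On the shape of the path, the path runs in one stage. The saddle point shows 2.23 Å for C9-C3 and 2.16 Å for C4-C2 at the transition state. For what comes next, by bond order is meant the Wiberg bond order in the IAO basis, by charge the IAO charge, at B3LYP-D3(BJ)/def2-SVP. The calculation gives a C9-C3 bond order of 0.38 at the transition state and a C4-C2 bond order of 0.40. As a measure of progress, on average the two forming bonds stand at 42% of their change in bond order. It also gives a synchronicity of 0.99 at the transition state.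

Energies need a convention: energies are given in enthalpy at ωB97X-D/def2-TZVP//B3LYP-D3(BJ)/def2-SVP in the gas phase, unless something else is named, and a barrier is counted from the complex of the two partners. The calculation gives a 33.3 kcal/mol barrier in enthalpy above the complex of the two partners at ωB97X-D/def2-TZVP//B3LYP-D3(BJ)/def2-SVP in the gas phase. For the whole step it gives a reaction energy of -9.7 kcal/mol in enthalpy between the minima at the two ends of the path at ωB97X-D/def2-TZVP//B3LYP-D3(BJ)/def2-SVP in the gas phase. Where the cost sits can be read from the splitting into parts: the 23.6 kcal/mol of electronic energy to distort partner A, the 17.7 kcal/mol of electronic energy to distort partner B and the electronic interaction energy of -22.6 kcal/mol between them add up to the barrier of 18.7 kcal/mol in electronic energy above the separated molecules at B3LYP-D3(BJ)/def2-SVP in the gas phase.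

Verdicts, item by item. On the bond to the carbon with the two methyl groups: the blind forecast of 2.55 Å for C9-C3 at the transition state came out 0.32 Å too long. On the bond to the carbon with the cyano group: the forecast of 2.15 Å for C4-C2 came out 0.01 Å too short, which counts as a hit. On the look of the saddle point: the blind forecast that the transition state would be central holds: this is a central transition state. On the height: the blind forecast of 29.0 kcal/mol for the barrier in enthalpy above the complex of the two partners at ωB97X-D/def2-TZVP//B3LYP-D3(BJ)/def2-SVP in the gas phase came out 4.3 kcal/mol too low.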